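`Fc1ccc([C:3]2=[C:1](F)[C:7](=[O:5])[C:9](=[O:6])[O:8]2)cc1>>[O+:6]#[C-:9].Fc1ccc([C:3](=[O:8])[C:1](F)=[C:7]=[O:5])cc1`

`COc1ccc([C:3]2=[C:1](F)[C:7](=[O:5])[C:9](=[O:6])[O:8]2)cc1>>COc1ccc([C:3]([C:1](F)=[C:7]=[O:5])=[O:8])cc1.[C-:9]#[O+:6]`

Read from left to right, both reactions drawn here are of one class: each is a loss of carbon monoxide from a furan-2,3-dione to an alpha-oxoketene.

The 4-fluorophenyl member and the 4-methoxyphenyl member share one core: a ring of five atoms, C3, C1, C7, C9 and O8. C3 and C1 are joined by a double bond, and C1 carries a fluorine. C7 is a ketone carbon bearing O5. C9 is the carbonyl carbon of the ring ester, bearing O6 and tied to the ring oxygen O8. Two bonds break, O8-C9 and C9-C7, and no new bond forms between atoms that were apart. C9 leaves the ring with O6 as carbon monoxide, and C9-O6 rises to a triple bond. What remains is the alpha-oxoketene, an open chain. In it O8-C3 rises to a double bond, which makes C3 a ketone carbon. C1-C3 drops to a single bond and C7-C1 rises to a double bond, which gives the ketene unit of C1, C7 and O5, with the fluorine still on C1. The one change between the two members is the aryl group on C3. In the 4-fluorophenyl member this benzene ring carries a fluorine, and in the 4-methoxyphenyl member it carries a methoxy group, each on the ring carbon opposite the one bonded to C3. This substituent stands away from the breaking bonds, out on the aryl ring.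

Either member's barrier starts from the reactant at its lowest located minimum; all barriers here are electronic energies in the gas phase; two barriers that lie 1.0 kcal/mol or less apart count as too close to call; no structure is optimised anew for either level: the geometries are those of B3LYP-D3(BJ)/def2-SVP. At B3LYP-D3(BJ)/def2-SVP one finds a barrier of 35.9 kcal/mol for the 4-fluorophenyl member and of 36.9 kcal/mol for the 4-methoxyphenyl member; with 1.0 kcal/mol between the two, the barriers are too close to call. For the 4-fluorophenyl member the barrier at B3LYP-D3(BJ)/def2-TZVP is 32.1 kcal/mol, for the 4-methoxyphenyl member it is 33.3 kcal/mol: the two lie 1.2 kcal/mol apart, and the 4-fluorophenyl member has the lower barrier. The change from B3LYP-D3(BJ)/def2-SVP to B3LYP-D3(BJ)/def2-TZVP moves the 4-fluorophenyl member's barrier by -3.8 kcal/mol and the 4-methoxyphenyl member's by -3.6 kcal/mol; with its sign, as the 4-methoxyphenyl member's barrier less the 4-fluorophenyl member's, the gap reads +1.0 kcal/mol and then +1.2 kcal/mol: a move of 0.2 kcal/mol. Taking the counted pairs of the class together, 365 pairs of 258 reactions, a single barrier moves by a median of 3.5 kcal/mol, the gap of a pair by a median of 0.2 kcal/mol, signs left aside; eight of ten gaps stay within 0.7 kcal/mol; where the gap is called at B3LYP-D3(BJ)/def2-SVP, in 208 pairs, the order holds at B3LYP-D3(BJ)/def2-TZVP in 191, turns in none and is too close to call in 17; this pair is one of those counted. Should a further pair of this class come up, the gap at B3LYP-D3(BJ)/def2-SVP stands for the gap at B3LYP-D3(BJ)/def2-TZVP, give or take 0.7 kcal/mol in eight cases of ten; against a gap's 0.2 kcal/mol, a barrier's own median move is 3.5 kcal/mol: twice as much or more; none of these numbers says how accurate either level is. Here the gap moves by 0.2 kcal/mol, which is within the allowance of 0.7 kcal/mol; the order of the two is too close to call at B3LYP-D3(BJ)/def2-SVP and called at B3LYP-D3(BJ)/def2-TZVP, with the 4-fluorophenyl member the lower.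

How often such an estimate holds was counted on some computed cases of the class; for further cases it may hold less often.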